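Two halogens mark the partners of `Cl[C:9]1=[CH:1]C[CH:5]=[CH:6]1.O=C[C:2](F)=[CH2:4]>>O=C[C@@:2]1(F)[C@H:5]2C[C@H:1]([C:9](Cl)=[CH:6]2)[CH2:4]1`. The five-membered ring of `Cl[C:9]1=[CH:1]C[CH:5]=[CH:6]1` is a cyclopentadiene with double bonds at C1-C9 and C5-C6; the single bond C9-C6 joins them on one side, and an unlabelled methylene carbon links C1 and C5 on the other. Chlorine sits on C9, an inner carbon of the diene and the direct neighbour of C1, while C1, C5 and C6 each carry one hydrogen. The partner `[CH2:4]=[C:2](F)C=O` has its double bond at C2-C4: C2 carries both the fluorine and the formyl group, and C4 is a methylene end. The step drawn here, read from left to right, is a Diels-Alder reaction.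

The labels give the pairing. C1, the end of the diene next to the chlorine-bearing carbon, is joined to the methylene end C4, so C1-C4 forms. C5, separated from C9 by C6, is joined to the substituted carbon C2, so C5-C2 forms. C1-C9, C6-C5 and C4-C2 each drop to a single bond, and C9-C6 rises to a double bond. The two new bonds give a bicyclic product in which the unlabelled methylene carbon bridges C1 and C5. C2 now bears fluorine, the formyl group, C4 and C5, with no hydrogen; C4 is a methylene link between C1 and C2; chlorine stays on C9, now a carbon of the double bond to C6. The transition state is exo, with the formyl C=O s-cis to the reacting C2-C4 double bond, and at that saddle point the reacting atoms form a ring of six atoms.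

The geometries come from B3LYP-D3(BJ)/def2-SVP; the barriers, electronic energies in the gas phase, count from the separated molecules. This step's barrier is 10.3 kcal/mol at M06-2X/def2-TZVP and 11.4 kcal/mol at ωB97M-V/def2-TZVP: it moves by +1.1 kcal/mol. Among the 3,831 steps of its class computed alike the median move is +0.7 kcal/mol; between -0.2 kcal/mol and +1.2 kcal/mol lie eight of ten: this step lies inside that span. In eight of ten or more of these steps the class's median, added to the barrier at M06-2X/def2-TZVP, gave the barrier at ωB97M-V/def2-TZVP to within 0.9 kcal/mol: on a next step of the class computed alike allow for that much. Tried on this step: 11.0 kcal/mol expected, 11.4 kcal/mol found at ωB97M-V/def2-TZVP: off by 0.4 kcal/mol, inside the allowance.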